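`N#C[S@:8]([S:1][CH3:3])=[O:2]>>[CH2:3]=[S:1].N#C[S:8][OH:2]`

`Brc1ccc([S@:8]([S:1][CH3:3])=[O:2])cc1>>[CH2:3]=[S:1].Brc1ccc([S:8][OH:2])cc1`

The two reactions drawn here belong to one class: read from left to right, each is a syn elimination of a thiosulfinate over five centres, giving a thiocarbonyl compound and a sulfenic acid.

The single change between the two structures is the group on S8: a cyano group, bound through its carbon, in the cyano member, and a 4-bromophenyl group, bound through the ring carbon opposite the bromine, in the 4-bromophenyl member. The rest of the reactant is common to the two. S8 carries O2 by a double bond and is joined by a single bond to S1, and S1 in turn bears the methyl carbon C3, one of whose hydrogens is H3. The five centres of the elimination are C3, H3, O2, S8 and S1. In each reaction H3-O2 forms, while H3-C3 and S1-S8 break. C3-S1 rises to a double bond. O2 stands on S8 by a single bond in each product acid. The changed group is bound directly to S8, the atom at one end of the breaking S1-S8 bond, and it stays there in the product. C3 and S1 leave as thioformaldehyde, common to the two reactions. The second product is the sulfenic acid in which S8 bears the changed group and the hydroxyl made up of O2 and H3.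

Both kinds of energy rest on the geometries computed at B3LYP-D3(BJ)/def2-SVP, and the harmonic frequencies are computed there too; both members' barriers are counted from the reactant at its lowest located minimum; no lower barrier is named where the two lie within 1.0 kcal/mol; the numbers compared are barriers at B3LYP-D3(BJ)/def2-SVP in the gas phase; 298.15 K and 1 atm, ideal gas, are the conditions of the free energies.

The cyano member comes to a barrier of 15.8 kcal/mol in electronic energy, the 4-bromophenyl member to one of 18.3 kcal/mol: the cyano member has the lower one, by 2.5 kcal/mol.

In free energy, the cyano member has a barrier of 13.2 kcal/mol and the 4-bromophenyl member one of 15.0 kcal/mol: the two lie 1.8 kcal/mol apart, and the cyano member has the lower barrier.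

Going from electronic energy to free energy, the barrier of the cyano member moves by -2.6 kcal/mol, that of the 4-bromophenyl member by -3.3 kcal/mol; with its sign, as the 4-bromophenyl member's barrier less the cyano member's, the gap reads +2.5 kcal/mol and then +1.8 kcal/mol: a move of 0.7 kcal/mol.

Taking the counted pairs of the class together, 64 pairs of 51 reactions, the sizes of the moves have these medians: 3.3 kcal/mol for a barrier, 0.4 kcal/mol for a gap; for eight of ten gaps the move is 0.7 kcal/mol or less; counted over the 32 pairs whose gap is called in electronic energy: the same order in free energy in 23, the other order in none, too close to call in 9; this pair is one of those counted.

With a further pair of the class in view, the gap in free energy is usually found within 0.7 kcal/mol of the gap in electronic energy; a barrier by itself moves by 3.3 kcal/mol in the median, at least twice as far as a gap (0.4 kcal/mol); these numbers leave aside how near the harmonic treatment comes to the truth.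

This pair's own move of the gap, 0.7 kcal/mol, lies within the 0.7 kcal/mol of eight in ten; the cyano member has the lower barrier in electronic energy and in free energy alike: the order holds.

How often such an estimate holds was counted on some computed cases of the class; for further cases it may hold less often.

Oxidised sulfur needs a larger basis than def2-SVP. On the same geometries the more reliable ωB97M-V/def2-TZVP gives electronic barriers of 28.7 kcal/mol for the cyano member and 29.9 kcal/mol for the 4-bromophenyl member. In free energy, by the same corrections as above, they become 26.1 kcal/mol for the cyano member and 26.6 kcal/mol for the 4-bromophenyl member, so there the two barriers are too close to rank.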